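What happens to the atoms in `N#Cc1cccc(/[CH:9]=[CH:7]/[O:8][CH2:5][C:1]#[CH:2])c1>>N#Cc1cccc([C@@H:9]([CH:2]=[C:1]=[CH2:5])[CH:7]=[O:8])c1`, and what should I allow for when I quote its barrier?

One bond has to be made and one has to be broken: C9-C2 forms and O8-C5 breaks. The step drawn here, read from left to right, is a propargyl Claisen-type [3,3]-sigmatropic rearrangement to an allene.

Let us read the reactant slowly, atom by atom. It is an ether: O8 joins C7, a carbon of an alkene, to C5, a methylene carbon. C7 bears one hydrogen besides O8 and is double-bonded to C9. C9 bears one hydrogen and a benzene ring, and that six-membered ring carries a cyano group meta to the chain. Across the C9-C7 double bond, the benzene ring and O8 stand trans. On the other side of the oxygen, C5 is joined to C1, and C1 and C2 form a terminal alkyne, with one hydrogen on C2. Now count along the chain from C9 through C7, O8, C5 and C1 to C2: it has six atoms, and its two ends are the atoms of the new bond. At the saddle point these reacting atoms form a ring of six atoms.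

Four further bonds change their order in the same step: C7-O8 rises to a double bond, C9-C7 drops to a single bond, C5-C1 rises to a double bond, and C1-C2 drops from a triple to a double bond.

In the product, C9 bears its hydrogen, the benzene ring, the aldehyde carbon C7 and the allene carbon C2, and it is drawn as a stereocentre. The allene ends in a methylene group at C5.

Geometries from B3LYP-D3(BJ)/def2-SVP; on them electronic energies in the gas phase, barriers from the reactant at its lowest located minimum. This step's barrier reads 30.5 kcal/mol at B3LYP/def2-SVP and 27.1 kcal/mol at B3LYP-D3(BJ)/def2-SVP, a move by -3.4 kcal/mol. That move has a median of -2.6 kcal/mol in its class (177 steps computed alike) and runs from -4.3 kcal/mol to -1.2 kcal/mol in eight of ten: this step lies inside that span. In eight of ten or more of these steps the class's median, added to the barrier at B3LYP/def2-SVP, gave the barrier at B3LYP-D3(BJ)/def2-SVP to within 1.7 kcal/mol: on a next step of the class computed alike allow for that much. This step's own sum, 27.9 kcal/mol, misses its barrier at B3LYP-D3(BJ)/def2-SVP by 0.8 kcal/mol: within the allowance; taken as it is, the barrier at B3LYP/def2-SVP misses that at B3LYP-D3(BJ)/def2-SVP by 3.4 kcal/mol; this step is itself among the 177 steps counted.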